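Two bonds have to be made in `CC(C)C[C:4]([C:7](C)=[O:5])=[C:8]=[O:10].CO[C:6]#[CH:3]>>CO[c:6]1[c:8](=[O:10])[c:4](CC(C)C)[c:7](C)[o:5][cH:3]1`: O5-C3 and C8-C6, and the drawing marks none as broken. The step drawn here, read from left to right, is a [4+2] cycloaddition of an alpha-oxoketene with an alkyne to a 4H-pyran-4-one. A sceptic checks the atoms before anything else. In `C[C:7](=[O:5])[C:4](=[C:8]=[O:10])CC(C)C`, C8 is the ketene carbon, double-bonded both to O10 and to C4. C4 carries the isobutyl group and C7, and C7 carries a methyl group and a double bond to O5. In `[CH:3]#[C:6]OC`, C3 and C6 share a triple bond; C6 bears the methoxy group, and C3 bears the terminal hydrogen. So O5 must reach C3, at one end of that triple bond, and C8 must reach C6, at the other. The drawn product `CO[c:6]1[cH:3][o:5][c:7](C)[c:4](CC(C)C)[c:8]1=[O:10]` holds a six-membered ring. Its atoms run O5, C3, C6, C8, C4, C7 and back to O5, with O10 outside the ring on C8. C3 and C6 stay bonded to each other in the ring, as neighbours. Read in that ring, C3-C6 drops to a double bond, O5-C7 drops to a single bond, C4-C8 drops to a single bond, and C7-C4 gains double-bond character. Drawings carry no energies, though, and a sceptic wants them.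

What follows is electronic energy at B3LYP-D3(BJ)/def2-SVP in the gas phase wherever nothing else is named, with each barrier counted from the complex of the two partners. Bond orders are Wiberg bond orders in the IAO basis. Start with the two pairs of atoms that must meet. How far apart are O5 and C3, and C8 and C6, where the stretch of bond change opens? At 1% of the stretch of the path in which the bonds change the electronic energy at B3LYP-D3(BJ)/def2-SVP in the gas phase is 16.2 kcal/mol above the complex of the two partners, with O5-C3 at 2.41 Å (bond order 0.05), C8-C6 at 2.47 Å (0.07).

The saddle point comes next, and it needs a place on the path. Where does the transition state lie? The transition state lies at 33% of the stretch of the path in which the bonds change, and judged by how far the bond changes have come, the transition state is early. A place is one thing, a height another. How high is the barrier? The path carries a barrier in electronic energy above the complex of the two partners at B3LYP-D3(BJ)/def2-SVP in the gas phase that comes to 23.1 kcal/mol; beside it stands a barrier in electronic energy above the complex of the two partners at ωB97M-V/def2-TZVP//B3LYP-D3(BJ)/def2-SVP in the gas phase that comes to 29.4 kcal/mol. The path runs in one stage.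

Return to O5, C3, C8 and C6 once more. What has become of O5-C3 and C8-C6 near the close of the stretch? At 98% of the stretch of the path in which the bonds change the electronic energy at B3LYP-D3(BJ)/def2-SVP in the gas phase is 35.5 kcal/mol below the complex of the two partners, with O5-C3 at 1.44 Å (bond order 1.00), C8-C6 at 1.51 Å (0.97). The point at 98% of that stretch is not the path's end: its energy stands 29.6 kcal/mol above the minimum at the product end of the path. The calculation gives a reaction energy of -65.1 kcal/mol in electronic energy between the minima at the two ends of the path at B3LYP-D3(BJ)/def2-SVP in the gas phase.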